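In `C[C:9](=[CH2:2])[C:3](C1CCC1)=[N+:8]=[N-:5]>>C[C:9]1=[C:3](C2CCC2)[N:8]=[N:5][CH2:2]1` a methyl group sits on C9 and a cyclobutyl group on C3, the two carbons in the middle of the open chain. As drawn, from left to right, this step is a 1,5-electrocyclisation of a vinyldiazo compound to a 3H-pyrazole. C9 has a double bond out to C2, a methylene end with two hydrogens. A single bond ties C9 to C3, and C3 carries the diazo group: a double bond to N8, which holds a formal positive charge, and beyond it the terminal N5, which holds a formal negative charge. The chain runs C2, C9, C3, N8, N5, and its two end atoms are the ones that meet. The new bond C2-N5 closes a ring of five atoms. C9-C3 rises to a double bond. C2-C9 drops to a single bond, and C3-N8 drops to a single bond as well. In the product, N8 and N5 carry no formal charge, and C2 is the one ring carbon with hydrogens on it, bonded to both C9 and N5. One level throughout, B3LYP-D3(BJ)/def2-SVP, gas phase, geometries and harmonic frequencies included; in this class one molecule passes through the saddle point; each barrier is taken from the reactant at its lowest located minimum. The zero-point energy is the vibrational energy left at absolute zero; the saddle point's share less the starting point's is added to the electronic barrier. A correction of -1.1 kcal/mol leads from this step's barrier of 25.1 kcal/mol in electronic energy to 24.0 kcal/mol with zero-point energy. Over 74 counted steps of the class: a median correction of -1.0 kcal/mol, -1.2 kcal/mol to -0.8 kcal/mol for four in five; this step's correction lies inside that range. With 1.0 kcal/mol taken off, the electronic barrier met the barrier with zero-point energy within 0.2 kcal/mol in at least four of five counted steps; the same serves for a further step of the class. Checked on this step itself: 24.1 kcal/mol from the rule, 24.0 kcal/mol from the calculation, a distance of 0.1 kcal/mol, inside the margin.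

How often such an estimate holds was counted on some computed cases of the class; for further cases it may hold less often.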